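Between which atoms do bonds change in `c1coc([C:10]2=[CH:11][CH2:7][CH2:13][CH:4]=[CH:12]2)c1.N#C/[CH:1]=[CH:6]/C#N>>c1coc(-[c:10]2[cH:12][cH:4][cH:13][cH:7][cH:11]2)c1.N#C[CH2:1][CH2:6]C#N`, and what correction belongs to the barrier of this step?

The step drawn here, read from left to right, is a transfer of two hydrogens from a dihydroarene to an alkene, drawn as one step.

The bonds H7-C1 and H13-C6 form, and the bonds H7-C7 and C13-H13 break. The dihydroarene is a six-membered carbon ring with the ring atoms C10, C11, C7, C13, C4 and C12 in that order. Its two double bonds are C10-C11 and C4-C12, and C10 is also bonded directly to C12. C7 and C13 are the two saturated ring carbons, neighbours joined by the single bond C7-C13. Each of them carries two hydrogens as drawn: H7 and a second hydrogen on C7, H13 and a second hydrogen on C13. C7 is bonded to C11 and C13 to C4, so the saturated pair lies between the two ends of the diene. C10 carries a furan ring, attached through the furan carbon next to the oxygen, and C11, C12 and C4 carry one hydrogen each.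

The alkene consists of C1 and C6 joined by a double bond. Each of these carbons bears one cyano group and one hydrogen, and the two cyano groups stand trans across C1-C6 as drawn.

H7 goes from C7 to C1, and H13 goes from C13 to C6. In the six-membered ring, C7-C13, C7-C11, C13-C4 and C10-C12 gain double-bond character, while C4-C12 and C10-C11, drawn double in the dihydroarene, become bonds of a benzene ring. C1-C6 drops to a single bond. The furan ring and the cyano groups keep their bonds as drawn.

New in the products are a benzene ring, which bears the furan ring at C10 and one hydrogen on each of C7 and C13, and a saturated chain in which C1 and C6 each bear two hydrogens and one cyano group.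

B3LYP-D3(BJ)/def2-SVP for energies, geometries and harmonic frequencies alike, ideal gases at 298.15 K and 1 atm each; in this class two molecules meet at the saddle point, and barriers count from the separated molecules. From electronic to Gibbs free energy a barrier adds three changes: zero-point energy, thermal enthalpy, and entropy times minus the temperature. A correction of +8.5 kcal/mol leads from 18.1 kcal/mol in electronic energy to 26.6 kcal/mol in free energy. The entropy term alone comes to +11.9 kcal/mol: at the saddle point two molecules move as one unit, and free motion has turned into vibration. Four in five of 33 counted reactions of the class show a correction from +8.5 kcal/mol to +9.8 kcal/mol, median +8.8 kcal/mol; here it lies at the lower end of that range. What to try on a further reaction of the class: add 8.8 kcal/mol, allow a margin of 1.0 kcal/mol; at least four cases in five stayed inside that. This reaction's own sum, 26.9 kcal/mol, misses the computed 26.6 kcal/mol by 0.3 kcal/mol: inside the margin.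

How often such an estimate holds was counted on some computed cases of the class; for further cases it may hold less often.

This step's electronic barrier is better taken from ωB97M-V/def2-TZVP, which on the same geometries gives 29.7 kcal/mol.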